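Let us stand at the reactant end of the path, where every bond is still as drawn. You have two molecules in front of you. One is `[CH:6]#[N+:7][CH2-:4]`, a chain of three heavy atoms: the carbon C6, the central nitrogen N7 with its formal positive charge, and the methylene carbon C4 with its formal negative charge. The other is `CO/[CH:8]=[CH:5]/[N+](=O)[O-]`, an alkene whose carbon C8 carries the methoxy group and whose carbon C5 carries the nitro group.

Now look at the product, `CO[C@H:8]1[CH2:4][N:7]=[CH:6][C@@H:5]1[N+](=O)[O-]`. What has to happen to get there? C6-C5 forms and C4-C8 forms. These two new bonds tie the ends of the three-atom chain to the two alkene carbons, so a ring closes, and as drawn it has five members: C8, C4, N7, C6 and C5. In the drawing C5-C8 drops to a single bond, and C6-N7 drops from a triple to a double bond. The methoxy and nitro groups stay where they were, on C8 and C5.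

That leaves you with things the drawing cannot tell. How does the energy run along the way? Where on the path does the transition state lie? How far has each new bond come at a given place?

Two conventions, then we walk. On energies: unless something else is named, an energy here is an electronic energy at B3LYP-D3(BJ)/def2-SVP in the gas phase, and a barrier is counted from the complex of the two partners. On bonding: the bond orders are of Wiberg's kind, in the IAO basis.

Start with the distances between the carbon atoms that are to be joined. The calculation finds that at 2% of the stretch of the path in which the bonds change the electronic energy at B3LYP-D3(BJ)/def2-SVP in the gas phase is 5.7 kcal/mol above the complex of the two partners, with C6-C5 at 2.77 Å (bond order 0.04), C4-C8 at 2.66 Å (0.07).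

How high is the top of the path? The climb ends in a barrier in electronic energy above the complex of the two partners at B3LYP-D3(BJ)/def2-SVP in the gas phase that comes to 12.1 kcal/mol. On the same geometries, a second treatment yields a barrier in electronic energy above the complex of the two partners at ωB97M-V/def2-TZVP//B3LYP-D3(BJ)/def2-SVP in the gas phase that comes to 13.0 kcal/mol.

And where does that top sit? In the computed path, the transition state comes at 35% of the stretch of the path in which the bonds change. What does that mean for its character? Here judged by how far the bond changes have come, the transition state is early.

Does anything interrupt the walk, a resting place between the two closures? As for the form of the route, the path has a single stage.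

You will also want to know where each new bond passes its midpoint. For one of them, C4-C8 is half changed at 45% of the stretch of the path in which the bonds change. For its companion, C6-C5 is half changed at 58% of that stretch.

Now move on beyond the top, toward the ring. Look again at the same two pairs of carbon atoms and at the energy that goes with them. On this side of the path at 76% of the stretch of the path in which the bonds change the electronic energy at B3LYP-D3(BJ)/def2-SVP in the gas phase is 16.7 kcal/mol below the complex of the two partners, with C6-C5 at 2.02 Å (bond order 0.69), C4-C8 at 1.77 Å (0.85).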